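How high is the barrier for this step, and how long are the changing bonds at its transition state?

Let us begin with the forecaster, who could see the structures, the two bonds that change, the level and the medium, and could see no number from the calculation. Here is the reaction as it was drawn: `O=C([C@H]1[N:5]2[C@H]3[C@H](c4c(cccc4)N3/C(C2(C)C)=N/[H])C1)OC.O=C([CH2:2][Cl:1])NC>>[H]/N=C1/N2c3ccccc3[C@@H]3C[C@@H](C(=O)OC)[N@@+:5]([CH2:2]C(=O)NC)([C@@H]32)C1(C)C.[Cl-:1]`. The step is a halide displacement at carbon by a tertiary amine.

Read the drawing slowly. The substrate carries N5, a ring nitrogen bonded to three carbons: one bears the ester group, one bears two methyl groups, and one is also bonded to a second nitrogen. The chloroacetamide carries C2, which is bonded to Cl1 and to the carbonyl carbon of the amide. The bond N5-C2 forms and the bond C2-Cl1 breaks. In the product N5 bears a formal positive charge, and Cl1 is a chloride ion.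

The forecaster reasoned that neutral partners giving separated charge should face a raised barrier. It expected the carbonyl group next to C2 to make that carbon a better electrophile, which should lower the barrier noticeably. The amide hydrogen might also lean toward the departing chloride. The forecaster judged N5 a poor nucleophile, and it expected the ester group and the neighbouring nitrogen to reduce its donor power. The carbon with two methyl groups should obstruct the approach, and the cost of quaternizing N5 should offset the gain from the carbonyl group. A single figure for the barrier would come from weighing these effects against each other. The forecaster thought the transition state should be late and ion-pair-like, with C2-Cl1 strongly stretched. It expected N5-C2 to stay somewhat long, because N5 should be unable to close in until the chloride had largely left.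

Now to the calculation. Behind energies and coordinates stands OrbMol v2, a neural network potential. For what comes next, gas-phase electronic energy is meant, measured from the complex of the two partners, unless noted.

The climb to the transition state comes out as a barrier of 37.1 kcal/mol. The blind guess of 28.0 kcal/mol for the barrier came out 9.1 kcal/mol too low. One initial conformer lies behind the barrier.

Next, the geometry of that saddle point. The three reacting atoms show an angle N5-C2-Cl1 of 170° at the transition state. Charges and Wiberg bond orders come from GFN2-xTB. The two changing bonds carry an N5-C2 bond order of 0.42 at the saddle and a C2-Cl1 bond order of 0.43. Between the two molecules, the substrate has given up charge at the transition state, and the chloroacetamide has taken up charge at the saddle point.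

Now the lengths. For the forming bond, the product has N5-C2 of length 1.51 Å at the product end of the path, and the saddle point has N5-C2 of length 1.96 Å at the saddle. The guess of 2.00 Å for N5-C2 turned out 0.04 Å too long. For the breaking bond, the reactant has C2-Cl1 of length 1.79 Å at the reactant end, and the saddle point has C2-Cl1 measuring 2.40 Å at the transition state. The forecast of 2.40 Å for C2-Cl1 came out right to the printed digit. The potential was fitted to ωB97M-V/def2-TZVPD.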